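Which bonds change in `[CH:6]#[N+:2][NH-:9].c1coc([CH:5]=[O:4])n1>>c1coc([C@@H:5]2[NH:9][N:2]=[CH:6][O:4]2)n1`, and what barrier does that step carry?

Two bonds have to be made, C6-O4 and N9-C5. What gets broken is one link of each multiple bond: C6-N2 drops from a triple to a double bond, and O4-C5 drops to a single bond. As drawn, from left to right, this step is a 1,3-dipolar cycloaddition of a nitrile imine to a carbonyl group.

Let us take the partners one at a time. The nitrile imine `[CH:6]#[N+:2][NH-:9]` is a chain of three heavy atoms. Its carbon, C6, carries one hydrogen beside its triple bond to N2. N2 stands in the middle, carries no hydrogen and bears the formal positive charge. N9, at the other end, carries one hydrogen and the formal negative charge.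

The other partner, `[O:4]=[CH:5]c1ncco1`, is an aldehyde. Its carbonyl carbon C5 carries a hydrogen, the double bond to O4, and an oxazole ring, attached through the ring carbon that lies between the ring oxygen and the ring nitrogen. The bond changes all lie outside that ring.

The two ends of the chain pair with the two ends of the carbonyl group: the carbon end C6 takes the oxygen O4, and the nitrogen end N9 takes the carbon C5. What is new in `[CH:6]1=[N:2][NH:9][C@@H:5](c2ncco2)[O:4]1` is a five-membered ring of C5, N9, N2, C6 and O4, with its one double bond between C6 and N2. The formal charges on N2 and N9 are gone, C6 and N9 each keep their hydrogen, and C5 now bears four different groups, the hydrogen, the oxazole ring, O4 and N9, and is drawn with a defined configuration.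

Geometries from B3LYP-D3(BJ)/def2-SVP; on them electronic energies in the gas phase, barriers from the separated molecules. This step's barrier reads 8.4 kcal/mol at B3LYP/def2-SVP and 3.5 kcal/mol at B3LYP-D3(BJ)/def2-SVP, a move by -4.9 kcal/mol. Eight of ten of the 39 steps of its class computed alike show a move between -8.2 kcal/mol and -4.3 kcal/mol, with a median of -6.7 kcal/mol: this step lies inside that span. For a next step of this class computed alike: add the class's median to the barrier at B3LYP/def2-SVP and allow for 2.4 kcal/mol: in eight of ten or more of these steps the sum lay that near the barrier at B3LYP-D3(BJ)/def2-SVP. On this step itself 8.4 kcal/mol with the median added gives 1.7 kcal/mol, 1.8 kcal/mol from the 3.5 kcal/mol at B3LYP-D3(BJ)/def2-SVP: within that allowance; with nothing added the two barriers lie 4.9 kcal/mol apart; this step is itself among the 39 steps counted.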